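`C[Si](C)(C)[CH:7]=[N+:4]=[N-:6].CS[CH:9]=[CH2:5]>>CS[C@@H:9]1[N:6]=[N:4][C@@H:7]([Si](C)(C)C)[CH2:5]1`

A diazo compound bearing a trimethylsilyl group meets a vinyl sulfide, and a five-membered ring with a nitrogen-nitrogen double bond is drawn as the product. Two bonds form, C7-C5 and N6-C9. On the way to the transition state, is it the central nitrogen of the diazo group whose charge turns more negative than that of any other reacting atom?

In the names used for the two molecules, partner A is `C[Si](C)(C)[CH:7]=[N+:4]=[N-:6]`, which bears N4, N6 and C7, and partner B is `[CH2:5]=[CH:9]SC`, which bears C5 and C9. Along the computed path of this ring closure, the reactant end of the path is one complex in which the two partners lie side by side.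

Reactant end of the path, transition state, product end: in that order, the labelled atoms' IAO charges, at B3LYP-D3(BJ)/def2-SVP, in e: C7 -0.54, -0.39, -0.31; N4 0.25, 0.11, -0.11; N6 -0.18, -0.14, -0.14; C5 -0.32, -0.30, -0.27; C9 -0.23, -0.28, -0.12.

N4 is the central nitrogen of the diazo group, drawn with a formal positive charge between C7 and N6; among the labelled atoms N4 has become more negative by 0.14 e on the way to the transition state, more than any other.

C7 is the diazo carbon, bonded to the silicon of the trimethylsilyl group and to N4; among the labelled atoms C7 has become more positive by 0.15 e on the way to the transition state, more than any other.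

Bond by bond, the Wiberg order (IAO basis, at B3LYP-D3(BJ)/def2-SVP) at the reactant end of the path, the transition state, the product end: C7-C5 0.00, 0.41, 0.99; N6-C9 0.00, 0.31, 0.97; C7-N4 1.47, 1.29, 1.01; C5-C9 1.91, 1.53, 1.00; N4-N6 2.33, 2.23, 1.93.

C7-C5 makes up 62% of the stretching of the two forming bonds in the transition state's imaginary mode (472i cm-1): the largest share.

The diazo group of partner A is drawn as a chain of three atoms and ends as part of a ring, while partner B brings in its vinyl group; to reach its shape at the transition state partner A needs 21.8 kcal/mol of electronic energy and partner B 7.8 kcal/mol at B3LYP-D3(BJ)/def2-SVP in the gas phase: the larger part of the distortion is partner A's. Between the diazo group and the vinyl group the calculation finds an electronic interaction energy of -16.7 kcal/mol between the two distorted partners at the transition state at B3LYP-D3(BJ)/def2-SVP in the gas phase.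

Added up over the changing bonds that end at one atom, the Wiberg orders at the reactant end of the path, at the transition state and at the product end come to: N4 (C7-N4 and N4-N6): 3.80, 3.52, 2.94, at the transition state neither lowest nor highest by as much as 0.10; C7 (C7-C5 and C7-N4): 1.47, 1.70, 2.00, at the transition state neither lowest nor highest by as much as 0.10.

For the closure of the ring through C7-C5 and N6-C9 the computed result is a barrier in electronic energy above the separated molecules at ωB97M-V/def2-TZVP//B3LYP-D3(BJ)/def2-SVP in the gas phase that comes to 17.4 kcal/mol.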